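Which nitrogen of this dipole ends up on which carbon of the alkyne, and how high is the barrier each way?

Good question, and the drawings can carry us some distance. Start with `CC(=O)[N-:3]/[N+:6](C)=[N:7]/C(F)F`. It is a chain of three nitrogens. N3 at one end carries the acetyl group and the formal negative charge. N6 in the middle carries a methyl group and the formal positive charge. N7 at the other end is doubly bonded to N6 and carries the difluoromethyl group. Now take `FC(F)(F)[C:1]#[CH:4]`. Its triple bond joins C1, which bears the trifluoromethyl group, to C4, which bears a hydrogen.

Each end of the chain has to bond to one alkyne carbon, and a five-membered ring closes. Two bonds form either way, and there are exactly two ways to pair the ends. On path 1, N7-C4 forms and N3-C1 forms: `CC(=O)[N-:3]/[N+:6](C)=[N:7]/C(F)F.FC(F)(F)[C:1]#[CH:4]>>CC(=O)[N:3]1[N:6](C)[N:7](C(F)F)[CH:4]=[C:1]1C(F)(F)F`. The ring product `CC(=O)[N:3]1[C:1](C(F)(F)F)=[CH:4][N:7](C(F)F)[N:6]1C` has the trifluoromethyl group on the carbon bonded to N3, the nitrogen with the acetyl group. On path 2, N7-C1 forms and N3-C4 forms: `CC(=O)[N-:3]/[N+:6](C)=[N:7]/C(F)F.FC(F)(F)[C:1]#[CH:4]>>CC(=O)[N:3]1[N:6](C)[N:7](C(F)F)[C:1](C(F)(F)F)=[CH:4]1`. The ring product `CC(=O)[N:3]1[CH:4]=[C:1](C(F)(F)F)[N:7](C(F)F)[N:6]1C` has the trifluoromethyl group on the carbon bonded to N7, the nitrogen with the difluoromethyl group.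

What should one expect from these structures? The forecaster reasoned that the trifluoromethyl group would pull density out of the triple bond. It reasoned that C4 would be the better acceptor, because the developing negative charge would then sit on C1 beside that group. The forecaster thought that N3 would be the stronger nucleophile, because N7 would be depleted by the positively charged N6 and by the difluoromethyl group. The forecaster expected that path 2 would have the lower barrier, with N3 meeting C4 and N7 meeting C1. It judged that the two ends of the dipole would not be strongly differentiated, and it judged that this would limit the gap between the paths.

Unless something else is named, an energy here is an electronic energy at ωB97M-V/def2-TZVP on geometries from B3LYP-D3(BJ)/def2-SVP in the gas phase, and a barrier is counted from the separated molecules. On the order of the two barriers, the blind forecast that path 2 would have the lower barrier holds: the barrier in electronic energy above the separated molecules at ωB97M-V/def2-TZVP//B3LYP-D3(BJ)/def2-SVP in the gas phase on path 1, 12.3 kcal/mol, is higher than that on path 2, 10.8 kcal/mol. For the size of the gap, the blind forecast of 2.5 kcal/mol for the gap by which path 2 would lie below the other, both barriers taken in electronic energy above the separated molecules at ωB97M-V/def2-TZVP//B3LYP-D3(BJ)/def2-SVP in the gas phase, came out 1.0 kcal/mol too large, which counts as a hit. In the calculation, path 2 is favoured over path 1, of the paths computed, and the barrier in electronic energy above the separated molecules at ωB97M-V/def2-TZVP//B3LYP-D3(BJ)/def2-SVP in the gas phase of path 1 lies 1.5 kcal/mol above that of path 2.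

So what do the two transition states look like? At each of them the reacting atoms form a ring of five atoms. Bond orders are Wiberg bond orders in the IAO basis and charges are IAO charges, at B3LYP-D3(BJ)/def2-SVP. The transition state is early in both paths. Now the two new bonds of each path. N7-C4 stands at 34% of its change in bond order at the transition state of path 1, and N3-C1 stands at 24% of its change in bond order. N7-C1 stands at 26% of its change in bond order at the transition state of path 2, and N3-C4 stands at 30% of its change in bond order. For that second pair, N3-C4 and N7-C1 are about equally far along at the transition state of path 2.

What about the charges at the two ends of the dipole? The two paths are about the same in the charge on N7 and the charge on N3, all at the transition state. On the alkyne carbons, path 1 carries C4 with a charge of -0.12 e at the transition state of path 1 beside C1 with a charge of -0.11 e. Path 2 carries C1 with a charge of -0.11 e at the transition state of path 2 beside C4 with a charge of -0.12 e.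

Then come the ring products. The reaction energy in electronic energy between the separate, relaxed molecules of the two sides at ωB97M-V/def2-TZVP//B3LYP-D3(BJ)/def2-SVP in the gas phase on path 2, -75.2 kcal/mol, is lower than that on path 1, -71.6 kcal/mol. The geometry calculation has barriers of its own as well. Path 1 has a 4.8 kcal/mol barrier in electronic energy above the separated molecules at B3LYP-D3(BJ)/def2-SVP in the gas phase on path 1. Path 2 has a 3.8 kcal/mol barrier in electronic energy above the separated molecules at B3LYP-D3(BJ)/def2-SVP in the gas phase on path 2.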